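The bonds to make and break stand in this drawing: `CC(=O)/[CH:1]=[N+:5](/C)[O-:6].C[C:2]#[C:8]C>>CC(=O)[C@@H:1]1[N:5](C)[O:6][C:8](C)=[C:2]1C`. The step drawn here, read from left to right, is a 1,3-dipolar cycloaddition of a nitrone to an alkyne. C1-C2 and O6-C8 are the two new bonds, and no bond breaks completely. C1-N5 drops to a single bond. C2-C8, a triple bond in the alkyne, is a double bond in the product. In the nitrone, C1 carries one hydrogen and an acetyl group and is double-bonded to N5. N5 carries a methyl group and the formal positive charge, and its neighbour O6 holds the formal negative charge. The alkyne is a chain of four carbons, with one methyl group on C2 and one on C8. The product has no formal charges. Its atoms C1, N5, O6, C8 and C2 make up a five-membered ring. C1 in the product bears four different groups, namely hydrogen, acetyl, N5 and C2, and it is drawn as a stereocentre with one configuration. The level is B3LYP-D3(BJ)/def2-SVP throughout, and the kind of energy is electronic; nothing was optimised in a solvent model: the gas-phase geometries are kept, and the energy in such a model is computed on them as they are; every barrier is taken from the separated molecules. This step has a barrier of 9.1 kcal/mol in the gas phase and one of 11.5 kcal/mol in a conductor-like polarizable continuum model of toluene: a change of +2.4 kcal/mol. With 474 steps of this class counted, the shifts centre on a median of +2.1 kcal/mol, with eight of ten inside +1.3 kcal/mol to +2.7 kcal/mol; this step belongs to those counted and lies within that span. Turning to a further step of this class, the barrier in the gas phase plus 2.1 kcal/mol serves as the estimate of the one in the conductor-like model of toluene; the margin that goes with the estimate is 0.8 kcal/mol, the farthest that the span runs from its median; the margin is on the shift alone, not on how true the continuum model is. With this step's own numbers the rule reads 9.1 kcal/mol plus 2.1 kcal/mol, or 11.2 kcal/mol; in the conductor-like model of toluene the calculation finds 11.5 kcal/mol; the two lie 0.3 kcal/mol apart, inside the margin; without the 2.1 kcal/mol of the rule the gap is 2.4 kcal/mol.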